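In the diene `Cl[C:3]1=[CH:5][CH:7]=[CH:6]C1`, drawn as a ring of five atoms, chlorine sits directly on C3, one end of the conjugated unit C3, C5, C7, C6. The other end, C6, carries only hydrogen, and both ends are joined through the ring's methylene group. In the alkene `[CH2:8]=[CH:9]C(=O)NC`, C9 bears the N-methylamide group, while C8 is an unsubstituted methylene end. The labelled reaction is `Cl[C:3]1=[CH:5][CH:7]=[CH:6]C1.CNC(=O)[CH:9]=[CH2:8]>>CNC(=O)[C@H:9]1[C@H:6]2C[C@:3](Cl)([CH:5]=[CH:7]2)[CH2:8]1`.

The drawn product fixes what has to happen. C3-C8 forms and C6-C9 forms, so the chlorinated carbon is joined to the methylene end and the amide-bearing carbon to the hydrogen-bearing end of the diene. C3-C5 drops to a single bond, C7-C6 drops to a single bond, and C8-C9 drops to a single bond. C5-C7 rises to a double bond. The product `CNC(=O)[C@@H]1C[C@@]2(Cl)C=C[C@@H]1C2` is bicyclic, with chlorine at a bridgehead. At the saddle point the reacting atoms form a ring of six atoms; the diene is s-cis, and the approach is exo.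

The saddle point and the minima on both sides were optimised at B3LYP-D3(BJ)/def2-SVP in the gas phase. Every other level enters as a single point on those geometries. What remains open can be put as questions. How high is the barrier of this step? By how much does the number differ when another level evaluates the same structures? Which way does each change go?

A convention comes before any energy: unless something else is named, an energy here is an electronic energy at B3LYP-D3(BJ)/def2-SVP in the gas phase, and a barrier is counted from the separated molecules.

The shifts are taken in the order of the levels' names, beginning with the geometry's own functional stripped of its added term. For this saddle point, set against B3LYP-D3(BJ)/def2-SVP, B3LYP/def2-SVP//B3LYP-D3(BJ)/def2-SVP raises the barrier, counted from the separated molecules, by 10.3 kcal/mol, both in electronic energy in the gas phase. Turning to the next level in the series, set against B3LYP-D3(BJ)/def2-SVP, M06-2X/def2-TZVP//B3LYP-D3(BJ)/def2-SVP raises the barrier, counted from the separated molecules, by 5.9 kcal/mol, both in electronic energy in the gas phase. For the remaining level, set against B3LYP-D3(BJ)/def2-SVP, ωB97X-D/def2-SVP//B3LYP-D3(BJ)/def2-SVP raises the barrier, counted from the separated molecules, by 4.2 kcal/mol, both in electronic energy in the gas phase.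

The barriers themselves come in the same order. The starting value, at the geometry's own level, is a barrier in electronic energy above the separated molecules at B3LYP-D3(BJ)/def2-SVP in the gas phase that comes to 7.5 kcal/mol. The first single point yields a barrier in electronic energy above the separated molecules at B3LYP/def2-SVP//B3LYP-D3(BJ)/def2-SVP in the gas phase that comes to 17.8 kcal/mol. The second single point has a barrier in electronic energy above the separated molecules at M06-2X/def2-TZVP//B3LYP-D3(BJ)/def2-SVP in the gas phase that comes to 13.5 kcal/mol. The third single point returns a barrier in electronic energy above the separated molecules at ωB97X-D/def2-SVP//B3LYP-D3(BJ)/def2-SVP in the gas phase that comes to 11.8 kcal/mol.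

What do the same four levels say about the energy of the whole step, from the two molecules to the bicyclic product? The computed value begins with a reaction energy of -29.8 kcal/mol in electronic energy between the separate, relaxed molecules of the two sides at B3LYP-D3(BJ)/def2-SVP in the gas phase. Next stands a reaction energy of -20.8 kcal/mol in electronic energy between the separate, relaxed molecules of the two sides at B3LYP/def2-SVP//B3LYP-D3(BJ)/def2-SVP in the gas phase. Then comes a reaction energy of -29.0 kcal/mol in electronic energy between the separate, relaxed molecules of the two sides at M06-2X/def2-TZVP//B3LYP-D3(BJ)/def2-SVP in the gas phase. The series closes with a reaction energy of -36.4 kcal/mol in electronic energy between the separate, relaxed molecules of the two sides at ωB97X-D/def2-SVP//B3LYP-D3(BJ)/def2-SVP in the gas phase.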